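`C/[N:2]=[CH:6]/[O:9][C:5](=O)c1cccc(C(F)(F)F)c1>>C[N:2]([CH:6]=[O:9])[C:5](=O)c1cccc(C(F)(F)F)c1`

`C/[N:2]=[CH:6]/[O:9][C:5](=O)c1ccccc1>>C[N:2]([CH:6]=[O:9])[C:5](=O)c1ccccc1`

The two reactions shown share their class: either one, taken from left to right as drawn, is a Mumm rearrangement.

Both the 3-(trifluoromethyl)phenyl member and the phenyl member are built around one and the same chain of atoms. On the left-hand side of each, a methyl group sits on N2, N2 is double-bonded to C6, C6 carries one hydrogen and a single bond to O9, and O9 is tied to C5, the carbonyl carbon of an aroyl group. N2 and C5 have no bond between them there. The right-hand side is again one molecule: N2 carries three carbon neighbours, namely the methyl group, C6 and C5. C6 is now a formyl carbon, holding its hydrogen and O9, so the nitrogen bears two carbonyl groups. In both reactions, read across the arrow, N2-C5 forms and O9-C5 breaks; C6-O9 rises to a double bond and C6-N2 drops to a single bond.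

The one thing changed from member to member is the aryl group on C5. In the phenyl member it is a plain phenyl ring. In the 3-(trifluoromethyl)phenyl member the ring carries a trifluoromethyl group at the meta position, counted from the ring carbon bonded to C5. The ring sits directly on C5, an atom whose bonds change, on the left-hand side and on the right-hand side alike. The trifluoromethyl group stands further off, out on that ring, on both sides of the arrow.

Only the level changes; the reaction energies stay electronic and in the gas phase; structures are not part of the comparison: reactants and products are those optimised at B3LYP-D3(BJ)/def2-SVP for both levels; both reaction energies are defined alike: the difference between the reactant and the product, each at its lowest located minimum, with the left-hand side subtracted; reaction energies are ranked with their signs, the more negative being the lower, and not ranked at 1.0 kcal/mol or less apart.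

At M06-2X/def2-TZVP, -15.9 kcal/mol is computed as the reaction energy of the 3-(trifluoromethyl)phenyl member, -17.5 kcal/mol as that of the phenyl member: a difference of 1.6 kcal/mol, and the phenyl member lies lower.

The 3-(trifluoromethyl)phenyl member has a reaction energy of -16.4 kcal/mol at ωB97M-V/def2-TZVP, the phenyl member one of -18.0 kcal/mol; the two differ by 1.6 kcal/mol, with the phenyl member the lower.

Subtracting the 3-(trifluoromethyl)phenyl member's reaction energy from the phenyl member's gives the energy of a formal exchange: the phenyl member's reaction forwards, the 3-(trifluoromethyl)phenyl member's backwards.

The step from M06-2X/def2-TZVP to ωB97M-V/def2-TZVP changes the reaction energy of the 3-(trifluoromethyl)phenyl member by -0.5 kcal/mol and that of the phenyl member by -0.5 kcal/mol: the difference stays at -1.6 kcal/mol, the same to the tenth.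

For 136 pairs from 109 reactions of the class, a pair's difference changes by a median of 0.2 kcal/mol, against 0.3 kcal/mol for a reaction energy alone, both as sizes; in eight pairs out of ten the change is 1.0 kcal/mol or less; for the 103 pairs that can be ranked at M06-2X/def2-TZVP, the ranking at ωB97M-V/def2-TZVP is the same in 102, reversed in none and too close to call in 1; that count includes this pair.

In the case of one more pair from this class, the difference at M06-2X/def2-TZVP serves as the estimate at ωB97M-V/def2-TZVP, to within 1.0 kcal/mol eight times out of ten; the lower member stays the lower in 102 of 103 pairs that can be ranked; for a single reaction energy the median shift is 0.3 kcal/mol, above the difference's 0.2 kcal/mol yet under two times that; the counts compare one setting with the other and give no verdict on either level.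

In this pair the difference is the same to the tenth at both settings, within the rule's 1.0 kcal/mol; the phenyl member stays the lower member, at M06-2X/def2-TZVP and at ωB97M-V/def2-TZVP.

How often such an estimate holds was counted on some computed cases of the class; for further cases it may hold less often.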